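`CC(=O)[N:9]=[S@:3](c1ccoc1)[CH2:7][C:6](C)=[CH2:1]`

The sulfur S3 of the starting molecule bears a furan ring, and the nitrogen N9 attached to it bears an acetyl group. A methyl group sits on C6, the middle carbon of the three-carbon chain C7, C6, C1, which hangs from S3 by its methylene carbon C7. The reaction as drawn is `CC(=O)[N:9]=[S@:3](c1ccoc1)[CH2:7][C:6](C)=[CH2:1]>>CC(=O)[N:9]([CH2:1][C:6](C)=[CH2:7])[S:3]c1ccoc1`.

The step drawn here, read from left to right, is a [2,3] rearrangement of an allyl sulfilimine to an N-allyl sulfenamide.

The starting molecule is drawn with a double bond from sulfur to nitrogen and with a marked stereocentre at S3. Its chain ends in the methylene carbon C1, joined by a double bond to C6, and C1 has no bond to any atom other than carbon and hydrogen. The product is a sulfenamide: a nitrogen with three single bonds, one of them to sulfur, and a sulfur with two single bonds and no stereo mark. The new bond on the product side is C1-N9, which ties the methylene end of the chain to the nitrogen. The bond that is gone is C7-S3, the only link from the chain to sulfur on the left. In the same step C1-C6 drops to a single bond and C6-C7 rises to a double bond. On the right, C7 is the methylene end of the chain, with no bond to sulfur, and the sulfur-nitrogen bond is drawn single.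

For both reaction energies the reactant side's energy is taken off the product side's: a difference between the reactant and the product, each at its lowest located minimum; the level is B3LYP-D3(BJ)/def2-SVP in the gas phase, for geometries and harmonic frequencies too; throughout this class one molecule becomes another. This step has an electronic reaction energy of -31.3 kcal/mol; with zero-point energy it stands at -30.1 kcal/mol: a correction of +1.2 kcal/mol. Zero-point energy is what vibrations hold even at absolute zero, and the correction is its change from the reactant side to the product side; as many molecules leave as entered, and what changes is how stiff the vibrations are. Across all classes, over 17,607 computed steps in which one molecule becomes another (none larger than 26 non-hydrogen atoms), the corrections centre on a median of 0.0 kcal/mol, with four in five between -0.9 kcal/mol and +1.9 kcal/mol; so the rule by the count of molecules reads, for a step of no known class: its electronic reaction energy unchanged, with 1.9 kcal/mol as the margin. For the 70 steps counted in this class alone the correction has a median of +1.1 kcal/mol and spans +0.6 kcal/mol to +1.3 kcal/mol in four cases of five; this step lies inside that range. On a further step of the class the estimate of the reaction energy with zero-point energy is its electronic reaction energy plus 1.1 kcal/mol, with a margin of 0.5 kcal/mol (how far that range reaches from its median: at least four in five of the counted steps stay within that margin); what the margin covers is the correction's spread, not the error of a reaction energy. This step by the count of molecules: -31.3 kcal/mol unchanged, against -30.1 kcal/mol from the calculation, a gap of 1.2 kcal/mol, inside the count's margin of 1.9 kcal/mol. With the class's median instead, -31.3 kcal/mol plus 1.1 kcal/mol makes -30.2 kcal/mol, 0.1 kcal/mol away from the computed -30.1 kcal/mol, inside the class's margin of 0.5 kcal/mol; the nearer estimate is the class's. A basis as small as def2-SVP describes oxidised sulfur poorly. This step's electronic reaction energy is better taken from ωB97M-V/def2-TZVP, which on the same geometries gives -23.6 kcal/mol.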